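How much of the new carbon-oxygen bond exists by the time this ring closure reaches its saddle point? We start by putting the reaction on the board: `CC(C)[C:1]([C-:3](C#N)[N+:5](c1ccccc1)=[CH2:8])=[O:7]>>CC(C)[C:1]1=[C:3](C#N)[N:5](c2ccccc2)[CH2:8][O:7]1`.

As drawn, from left to right, this step is a ring closure of an acyl azomethine ylide to a 4-oxazoline.

Let us read the left side atom by atom. C3 carries the formal negative charge and the cyano group. N5 carries the formal positive charge and the phenyl group, and it is double-bonded to the methylene end, C8. C1 carries the isopropyl group and is double-bonded to O7. On the right we count a five-membered ring of C1, C3, N5, C8 and O7. As drawn, C8-O7 forms and no bond breaks. N5-C8 drops to a single bond, C1-O7 drops to a single bond, and C3-C1 rises to a double bond.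

So what do we need to ask? How close are O7 and C8 at the saddle point, how far has the electron reorganisation gone there, and how high is the climb?

The calculation locates a saddle point with a single imaginary frequency of 233i cm-1. The optimised structure there has a C8-O7 distance of 2.06 Å at the transition state, and the ring ends up with a C8-O7 distance of 1.44 Å at the product end of the path.

To describe the bonding, we note that bond orders are Wiberg bond orders in the IAO basis and charges are IAO charges, at B3LYP-D3(BJ)/def2-SVP. At the saddle point we find a bond order of 0.36 for C8-O7 at the transition state, and C8-O7 has covered 31% of the way to its product bond order. The remaining ring bonds in the drawing carry a bond order of 1.42 for N5-C8, a bond order of 1.48 for C1-O7 and a bond order of 1.32 for C3-C1.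

What happens to the charge at each end of the new bond? At the oxygen we compare -0.47 e on O7 at the reactant end of the path with -0.43 e on O7 at the transition state. At the methylene carbon we set -0.19 e on C8 at the reactant end of the path beside -0.03 e on C8 at the transition state.

Where on the path are we, then? The saddle point is early.

Now for the climb. Energies are given in free energy (low modes after Grimme, 1 atm) at ωB97M-V/def2-TZVP//B3LYP-D3(BJ)/def2-SVP in the gas phase and a barrier is counted from the minimum at the reactant end of the path, unless something else is named. For this ring closure the calculation gives a barrier of 5.1 kcal/mol above the minimum at the reactant end of the path, in free energy (low modes after Grimme, 1 atm) at ωB97M-V/def2-TZVP//B3LYP-D3(BJ)/def2-SVP in the gas phase.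

What does acetonitrile do to that climb? At B3LYP-D3(BJ)/def2-SVP, in electronic energy, the SMD (solvation model based on density) continuum model of acetonitrile in place of the gas phase moves the barrier, counted from the reactant at its lowest located minimum, by 0.4 kcal/mol: the two values count as about the same.

And where does the step end? At the far side of the saddle point, with the ring closed, we arrive at a reaction energy that comes to -12.1 kcal/mol between the minima at the two ends of the path, in free energy (low modes after Grimme, 1 atm) at ωB97M-V/def2-TZVP//B3LYP-D3(BJ)/def2-SVP in the gas phase.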